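The question is how high the barrier of the step `CC(C)(C)[C:5](/[CH:3]=[CH:4]\[CH:2]=[CH:6]\C)=[C:7]=O>>CC(C)(C)[C:5]1=[CH:3][CH:4]=[CH:2][C@H:6](C)[C:7]1=O` is, and which number that word stands for. The ketene carbon C7 carries the oxygen and is bonded to C5, and C5 carries a tert-butyl group. The other reacting atom, C6, stands at the end of the chain and carries a methyl group. Between them run C3, C4 and C2. In the drawing C7-C6 forms, C5-C3 rises to a double bond, C4-C2 rises to a double bond, C7-C5 drops to a single bond, C3-C4 drops to a single bond and C2-C6 drops to a single bond. The product `C[C@H]1C=CC=C(C(C)(C)C)C1=O` has a six-membered ring. The step drawn here, read from left to right, is a six-electron ring closure of a dienylketene to a cyclohexa-2,4-dienone.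

How high is the barrier of this step, and by how much does the number move when the kind of energy, the level or the medium changes? Barriers are counted from the reactant at its lowest located minimum; unless something else is named they are given in electronic energy, in the gas phase, at ωB97M-V/def2-TZVP//B3LYP-D3(BJ)/def2-SVP. For this step the calculation finds a barrier in electronic energy above the reactant at its lowest located minimum at ωB97M-V/def2-TZVP//B3LYP-D3(BJ)/def2-SVP in the gas phase that comes to 13.8 kcal/mol.

With zero-point energy the step shows a barrier in electronic energy with zero-point energy above the reactant at its lowest located minimum at ωB97M-V/def2-TZVP//B3LYP-D3(BJ)/def2-SVP in the gas phase that comes to 13.7 kcal/mol. The enthalpy comes next, as a barrier in enthalpy above the reactant at its lowest located minimum at ωB97M-V/def2-TZVP//B3LYP-D3(BJ)/def2-SVP in the gas phase that comes to 12.8 kcal/mol. Free energy brings a barrier in free energy (harmonic, 1 atm) above the reactant at its lowest located minimum at ωB97M-V/def2-TZVP//B3LYP-D3(BJ)/def2-SVP in the gas phase that comes to 15.6 kcal/mol. In the treatment of low modes after Grimme, the entropy of each vibration lies between that of a harmonic oscillator and that of a free rotor, the softer the vibration the closer to the rotor, while zero-point energy and enthalpy stay harmonic. With that treatment the step has a barrier in free energy (low modes after Grimme, 1 atm) above the reactant at its lowest located minimum at ωB97M-V/def2-TZVP//B3LYP-D3(BJ)/def2-SVP in the gas phase that comes to 15.1 kcal/mol. At the other standard state the harmonic treatment yields a barrier in free energy (harmonic, 1 M) above the reactant at its lowest located minimum at ωB97M-V/def2-TZVP//B3LYP-D3(BJ)/def2-SVP in the gas phase that comes to 15.6 kcal/mol, and the treatment after Grimme yields a barrier in free energy (low modes after Grimme, 1 M) above the reactant at its lowest located minimum at ωB97M-V/def2-TZVP//B3LYP-D3(BJ)/def2-SVP in the gas phase that comes to 15.1 kcal/mol.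

The same geometries can also be taken to other levels. The barrier in electronic energy above the reactant at its lowest located minimum in the gas phase, always with the saddle point and the minima on both sides as optimised at B3LYP-D3(BJ)/def2-SVP, comes to 10.2 kcal/mol at B3LYP-D3(BJ)/def2-SVP, 12.6 kcal/mol at B3LYP/6-31G(d), 12.0 kcal/mol at M06-2X/6-31G(d), 14.2 kcal/mol at ωB97X-D/6-311+G(d,p) and 13.8 kcal/mol at ωB97M-V/def2-TZVP. First among the shifts, set against B3LYP-D3(BJ)/def2-SVP, B3LYP/6-31G(d)//B3LYP-D3(BJ)/def2-SVP raises the barrier, counted from the reactant at its lowest located minimum, by 2.4 kcal/mol, both in electronic energy in the gas phase. Next, set against B3LYP-D3(BJ)/def2-SVP, M06-2X/6-31G(d)//B3LYP-D3(BJ)/def2-SVP raises the barrier, counted from the reactant at its lowest located minimum, by 1.8 kcal/mol, both in electronic energy in the gas phase. Last, set against B3LYP-D3(BJ)/def2-SVP, ωB97X-D/6-311+G(d,p)//B3LYP-D3(BJ)/def2-SVP raises the barrier, counted from the reactant at its lowest located minimum, by 4.0 kcal/mol, both in electronic energy in the gas phase.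

The medium remains to be examined. For acetonitrile, going from the gas phase to a conductor-like polarizable continuum model of acetonitrile at B3LYP-D3(BJ)/def2-SVP, in electronic energy, moves the barrier, counted from the reactant at its lowest located minimum, by 0.0 kcal/mol, which counts as about the same, and going from the gas phase to the SMD (solvation model based on density) continuum model of acetonitrile at B3LYP-D3(BJ)/def2-SVP, in electronic energy, moves the barrier, counted from the reactant at its lowest located minimum, by 0.2 kcal/mol, which counts as about the same. For toluene, going from the gas phase to a conductor-like polarizable continuum model of toluene at B3LYP-D3(BJ)/def2-SVP, in electronic energy, moves the barrier, counted from the reactant at its lowest located minimum, by 0.0 kcal/mol, which counts as about the same, and going from the gas phase to the SMD (solvation model based on density) continuum model of toluene at B3LYP-D3(BJ)/def2-SVP, in electronic energy, moves the barrier, counted from the reactant at its lowest located minimum, by 0.4 kcal/mol, which counts as about the same.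

What remains is where the step leads, which is to the product `C[C@H]1C=CC=C(C(C)(C)C)C1=O`. The path shows a reaction energy in electronic energy between the minima at the two ends of the path at B3LYP-D3(BJ)/def2-SVP in the gas phase that comes to -29.3 kcal/mol. The step has a reaction energy in electronic energy between the minima at the two ends of the path at ωB97M-V/def2-TZVP//B3LYP-D3(BJ)/def2-SVP in the gas phase that comes to -29.0 kcal/mol.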